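Question: for the addition of `[H]/N=C(\C)N` to `CC#CC` giving `[H]/N=C(C)/C(C)=C(/C)N`, how high is the barrier, how long are the forming bonds at the saddle point, and where between the two sides does the saddle point stand?

The forecaster could see the drawn structures, the list of bonds that change, the level and the medium; it could see no number of the calculation. The labelled reaction is `C[C:8]#[C:6]C.[H]/N=[C:5](\C)[NH2:4]>>[H]/N=[C:5](C)/[C:6](C)=[C:8](/C)[NH2:4]`. Read off the structures, C5-C6 forms, N4-C8 forms and C5-N4 breaks. The four reacting atoms C5, N4, C8 and C6 make a ring of four atoms at the transition state. In the reactant C8 and C6 are joined by a triple bond, in the product by a double bond.

The forecaster reasoned that a four-centre arrangement would be awkward for the orbitals involved, and it reasoned that the lobes of the alkyne would be poorly aligned with both incoming atoms. It also argued that the carbon-nitrogen single bond would have to be cleaved with nothing nearby to steady the charge that might build up. The forecaster concluded that the barrier should be above that of a plain nucleophilic addition. The forecaster thought the imino nitrogen on the amidine carbon could make up in part for the departing amino group, and it thought the methyl groups of the alkyne would help the nitrogen and hinder the carbon attack. The product was expected to lie somewhat below the reactants, but the forecaster judged that this would leave the transition state unshifted toward the reactant side. With making and breaking assumed to be balanced around the ring, the forecaster guessed a central transition state. It expected the new carbon-carbon contact to be the longer of the two forming bonds, since the nitrogen attack should be somewhat further advanced.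

Now the geometry. At the saddle point the calculation gives lengths of 1.83 Å for C5-C6 and 1.96 Å for N4-C8 and 1.51 Å for C5-N4 at the transition state. For the quantities that describe the bonding, bond orders are Wiberg bond orders in the IAO basis and charges are IAO charges, at B3LYP-D3(BJ)/def2-SVP on the data set's geometries. The calculation gives a bond order of 0.52 for C5-C6 at the transition state, a bond order of 0.42 for N4-C8 and a bond order of 0.88 for C5-N4. For the alkyne bond it gives a bond order of 2.10 for C8-C6. On how far each bond has come: C5-C6 stands at 52% of its change in bond order, and N4-C8 stands at 37% of its change in bond order. For the breaking bond, C5-N4 stands at 25% of its change in bond order. Over the ring, the three forming and breaking bonds have made 38% of their change in bond order on average. On the two forming bonds: at the transition state, N4-C8 is less advanced than C5-C6. The forecaster's guess that the nitrogen attack would be further advanced, leaving the carbon-carbon contact the longer of the two, does not hold.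

Next the energies, and their convention: energies are given in electronic energy at B3LYP-D3/TZVP in the gas phase, unless something else is named, and a barrier is counted from the separate reactants, each as the data set optimised it on its own. The energies are the RGD1 data set's own, at B3LYP-D3/TZVP; the set assigned the saddle point to this reaction with a trained classifier and reports no path followed from it at a DFT level; bond orders and charges are ours, at B3LYP-D3(BJ)/def2-SVP on the data set's geometries. The calculation gives a barrier of 58.2 kcal/mol in electronic energy at B3LYP-D3/TZVP in the gas phase (above the separate reactants, each as the data set optimised it on its own). Between the two sides it gives a reaction energy of -24.6 kcal/mol in electronic energy at B3LYP-D3/TZVP in the gas phase (between the molecules of the two sides, each as the data set optimised it on its own). For the back reaction it gives an 82.8 kcal/mol reverse barrier in electronic energy at B3LYP-D3/TZVP in the gas phase (above the product as the data set optimised it on its own).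

The verdicts, item by item. On the barrier: the blind forecast of 46.0 kcal/mol for the barrier in electronic energy at B3LYP-D3/TZVP in the gas phase (above the separate reactants, each as the data set optimised it on its own) came out 12.2 kcal/mol too low. On the carbon-carbon contact: the blind forecast of 2.10 Å for C5-C6 at the transition state came out 0.27 Å too long. On the nitrogen-carbon contact: the forecast of 2.00 Å for N4-C8 came out 0.04 Å too long, which counts as a hit. On the position of the saddle point: the blind forecast that the transition state would be central does not hold: this is an early transition state.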